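Two bonds form in `[CH:5]#[N+:4][CH2-:3].N#CC[CH:6]=[CH2:9]>>N#CC[C@@H:6]1[CH2:3][N:4]=[CH:5][CH2:9]1`: C5-C9 and C3-C6. No bond is drawn as breaking. The step drawn here, read from left to right, is a 1,3-dipolar cycloaddition of a nitrile ylide to an alkene.

Reading the partners: `[CH:5]#[N+:4][CH2-:3]` is a three-atom chain, with C3 as the methylene end carrying the formal minus charge, N4 in the middle carrying the formal plus charge, and C5 as the end carbon with one hydrogen, triple-bonded to N4. In `[CH2:9]=[CH:6]CC#N`, the terminal methylene C9 is double-bonded to C6, and C6 carries the cyanomethyl group. C9 gets joined to C5 and C6 gets joined to C3, so a five-membered ring closes in `N#CC[C@H:6]1[CH2:9][CH:5]=[N:4][CH2:3]1`: C6, C3, N4, C5, C9 and back to C6. C9-C6 drops to a single bond. N4 and C5 end up joined by a double bond, and the formal charges are gone. The cyano group is drawn alike on both sides, and the carbon between it and C6 stays a methylene.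

Note for later: the saddle point and the minima on both sides were optimised once, at B3LYP-D3(BJ)/def2-SVP, and every other level here is a single point on those structures. What I want from these notes: how high is this one saddle point at each level, how large is the reaction energy at each, and by how much does each level shift the barrier against the geometry's own?

Unless something else is named, barriers are counted from the separated molecules and given in electronic energy, in the gas phase, at B3LYP-D3(BJ)/def2-SVP. Start at the geometry's own level: the calculation gives a barrier of 3.2 kcal/mol above the separated molecules, in electronic energy at B3LYP-D3(BJ)/def2-SVP in the gas phase. The step itself comes with a reaction energy that comes to -71.3 kcal/mol between the separate, relaxed molecules of the two sides, in electronic energy at B3LYP-D3(BJ)/def2-SVP in the gas phase.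

Next level to check: how high does the saddle point stand on the same structures? Here it carries a barrier of 1.8 kcal/mol above the separated molecules, in electronic energy at B3LYP-D3(BJ)/6-31G(d)//B3LYP-D3(BJ)/def2-SVP in the gas phase and also a barrier of 7.2 kcal/mol above the complex of the two partners, in electronic energy at B3LYP-D3(BJ)/6-31G(d)//B3LYP-D3(BJ)/def2-SVP in the gas phase. One caution: in a basis of this size each partner borrows the other's basis functions once the two are close, which lowers the complex and the transition state by a few kcal/mol against the separated molecules (basis-set superposition). The two sides of the step here come with a reaction energy that comes to -75.3 kcal/mol between the separate, relaxed molecules of the two sides, in electronic energy at B3LYP-D3(BJ)/6-31G(d)//B3LYP-D3(BJ)/def2-SVP in the gas phase. Going from B3LYP-D3(BJ)/def2-SVP to B3LYP-D3(BJ)/6-31G(d)//B3LYP-D3(BJ)/def2-SVP, in electronic energy in the gas phase, lowers the barrier, counted from the separated molecules, by 1.4 kcal/mol.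

Last in these notes, same structures, same question: how high? The saddle point carries a barrier of 7.1 kcal/mol above the separated molecules, in electronic energy at ωB97X-D/def2-TZVP//B3LYP-D3(BJ)/def2-SVP in the gas phase. The step comes with a reaction energy that comes to -75.9 kcal/mol between the separate, relaxed molecules of the two sides, in electronic energy at ωB97X-D/def2-TZVP//B3LYP-D3(BJ)/def2-SVP in the gas phase. Going from B3LYP-D3(BJ)/def2-SVP to ωB97X-D/def2-TZVP//B3LYP-D3(BJ)/def2-SVP, in electronic energy in the gas phase, raises the barrier, counted from the separated molecules, by 3.9 kcal/mol.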